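As drawn, a cyclopentyl ring sits on one reacting carbon and an acetyl group on another: `C1CCC(/[CH:1]=[S+:5]/[O-:3])C1.CC(=O)[C:6]#[CH:4]>>CC(=O)[C:6]1=[CH:4][C@@H:1](C2CCCC2)[S:5][O:3]1`. The step drawn here, read from left to right, is a 1,3-dipolar cycloaddition of a sulfine (a thiocarbonyl oxide) to an alkyne.

The sulfine `[O-:3]/[S+:5]=[CH:1]/C1CCCC1` holds a chain of three reacting atoms: C1, S5 and O3. C1 carries one hydrogen and the cyclopentyl ring, and a double bond joins it to S5. S5 carries a formal positive charge and is joined by a single bond to O3, which carries a formal negative charge. The alkyne `[CH:4]#[C:6]C(C)=O` brings two reacting atoms, C4 and C6, joined by a triple bond. C4 is the alkyne's end and carries one hydrogen. C6 carries the acetyl group, whose carbonyl carbon is bonded directly to it.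

The ends of the three-atom chain meet the two alkyne carbons: C1 meets C4, and O3 meets C6. So two bonds form, C1-C4 and O3-C6. C1-S5 drops to a single bond, and C4-C6 drops to a double bond. O3-S5 is drawn as a single bond on each side of the arrow. No bond in the cyclopentyl ring or in the acetyl group is among those that change.

New in `CC(=O)[C:6]1=[CH:4][C@@H:1](C2CCCC2)[S:5][O:3]1` is a ring of five atoms in which sulfur and oxygen stand next to each other, with neither formal charge left. C1 is now a stereocentre, bearing hydrogen, the cyclopentyl ring, C4 and S5. C6 bears O3 and the acetyl group, and C4 keeps its hydrogen.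

Barriers from the separated molecules, in electronic energy, in the gas phase, on geometries optimised at B3LYP-D3(BJ)/def2-SVP. This step's barrier is 14.6 kcal/mol at B3LYP/def2-SVP and 5.9 kcal/mol at B3LYP-D3(BJ)/def2-SVP: it moves by -8.7 kcal/mol. In its class, 511 steps computed alike, the same change comes to -8.9 kcal/mol in the median and to between -10.6 kcal/mol and -6.8 kcal/mol in eight of ten: this step lies inside that span. For a next step of this class computed alike: add the class's median to the barrier at B3LYP/def2-SVP and allow for 2.1 kcal/mol: so near the sum came to the barrier at B3LYP-D3(BJ)/def2-SVP in eight of ten or more of these steps. Tried on this step: 5.7 kcal/mol expected, 5.9 kcal/mol found at B3LYP-D3(BJ)/def2-SVP: off by 0.2 kcal/mol, inside the allowance. The def2-SVP basis is too small for the bonds of oxidised sulfur. This step's barrier is better taken from ωB97M-V/def2-TZVP, which on the same geometries gives 17.8 kcal/mol.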